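Here is the step, start and end: `[Au+:4]<-1(<-[C:1](#[C:2]1C)c1cccc(c1[NH2:3])[O:6]CCOc1ccc(cc1)-n1cccc1)<-[P:5](C)(C)C>>[Au:4](<-[P:5](C)(C)C)[C:1]1c2c([NH2+:3][C:2]=1C)c(ccc2)[O:6]CCOc1ccc(cc1)-n1cccc1`. Begin at the pyrrole ring, whose nitrogen sits on a benzene ring. The para carbon of that ring holds an oxygen, and an ethylene link runs from there to O6 on a second benzene ring. The next ring carbon holds the amino nitrogen N3, and the one after it holds C1 of the alkyne. C2, at the far end of the alkyne, carries a methyl group, and gold, Au4, is drawn on both C1 and C2. An arrow in the drawing shows a ligand atom that lends electrons to the metal, and arrows from neighbouring carbons stand together for one side-on hold. At the start Au4 bears trimethylphosphine. The step is the attack of an ortho heteroatom on an aryl alkyne bound to gold. By the drawing, C2-N3 forms while Au4-C2 breaks. Coordinates and energies were obtained with the neural network potential OrbMol v2. The whole holds one positive charge in all, and no counterion was included.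

The forecaster had the structures, the type of step, the method and a remark on the start, and no number. The forecaster pictured the cationic gold, held by a strongly donating phosphine, pulling electron density from the alkyne and slipping toward C1, which left C2 as the electrophilic end. The methyl group on C2 was judged a help in carrying positive charge, at the price of slight crowding. N3 had to turn its partly delocalised lone pair out of the ring to reach C2, along a strained approach for closing the five-membered ring, and with no base on hand in the gas phase the forecaster settled on a moderate barrier. O6 was seen accepting a hydrogen bond from N3 at the start and steadying the ammonium proton at the end, while the electron-rich tail perhaps folded onto the charge. The forecaster counted a new carbon-nitrogen sigma bond in place of an alkyne pi bond in favour, reasoned that the protonated, non-aromatic nitrogen gave part of that back, and judged the step mildly exothermic, with its saddle near the middle of the path.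

On to the calculation. OrbMol v2 was fitted to ωB97M-V/def2-TZVPD; a small network taught at this level on like steps corrected its electronic energies. The electronic energies hold no zero-point energy. Numbers mean gas-phase electronic energy, counted from the starting form, if nothing else is said. The calculation shows a barrier of 11.7 kcal/mol in electronic energy. The barrier is that of one starting conformer. Counted from the start, the final form is 11.2 kcal/mol lower in electronic energy. The same profile holds a barrier of 22.9 kcal/mol in electronic energy for the way back. For the barrier in electronic energy the forecast was 15.0 kcal/mol, 3.3 kcal/mol too high. For the end minus the start in electronic energy the guess was -7.0 kcal/mol, 4.2 kcal/mol too high. The second figure to note is a barrier that comes to 12.7 kcal/mol in free energy (298 K, one atmosphere, low modes after Grimme). The free energy of the step at 298 K comes to -6.0 kcal/mol. Thermal terms were taken from the potential without the correction.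

On the geometry, start with the new ring. At the top of the barrier C2-N3 is 2.35 Å, in the final form 1.52 Å. The guess of 2.00 Å for C2-N3 in the transition state proved 0.35 Å too short. At the top of the barrier Au4-C2 stands at 2.70 Å; it is 2.26 Å in the starting form and 3.06 Å in the final form. The guess for Au4-C2 at the saddle, 2.65 Å, lay 0.05 Å too short. Au4-C1 moves from 2.33 Å through 2.12 Å at the top of the barrier to 2.07 Å. In the starting form C1-C2 is 1.23 Å, at the top of the barrier 1.25 Å, in the final form 1.34 Å. The angle Au4-C1-C2 moves from 71° through 103° at the top of the barrier to 127°. At the top of the barrier the angle P5-Au4-C1 is 176°, in the final form 180°. In the starting form the distance H3···O6 is 2.2 Å, at the top of the barrier 2.6 Å, in the final form 2.8 Å. The remaining steps of the cycle were not calculated.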